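What happens, bond by bond, when a nitrile oxide meets a thiocarbonyl compound, and how high is the way over?

Good question; let us take it slowly and begin with the drawing: `CC(C)[C:6]#[N+:3][O-:2].[CH2:5]=[S:7]>>CC(C)[C:6]1=[N:3][O:2][CH2:5][S:7]1`. On the left stands `CC(C)[C:6]#[N+:3][O-:2]`. An isopropyl group sits on C6, C6 is triply bonded to N3, and N3 is joined to O2. N3 carries a positive formal charge and O2 a negative one. Its partner, `[CH2:5]=[S:7]`, has two hydrogens on C5, and C5 is doubly bonded to S7. As drawn, from left to right, this step is a 1,3-dipolar cycloaddition of a nitrile oxide to a thiocarbonyl group.

Now read the right-hand side, `CC(C)[C:6]1=[N:3][O:2][CH2:5][S:7]1`. The atoms C6, N3, O2, C5 and S7 make up a ring of five atoms. S7 is now joined to C6, and C5 to O2, which leaves the isopropyl group on a ring carbon with N3 and S7 as its neighbours in the ring. So C6-S7 forms and O2-C5 forms: two new bonds. S7-C5 drops to a single bond. C6-N3, drawn triple on the left, stands double on the right.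

That much the drawing tells you. It leaves the path itself open, so we need the calculation. Two conventions come in here. What follows is electronic energy at B3LYP-D3(BJ)/def2-SVP in the gas phase, with each barrier counted from the complex of the two partners, wherever nothing else is named. For the bonds, bond orders are Wiberg bond orders in the IAO basis.

Where does the transition state lie? 33% of the stretch of the path in which the bonds change lies before the transition state. How high does it stand? The calculation finds a 3.7 kcal/mol barrier in electronic energy above the complex of the two partners at B3LYP-D3(BJ)/def2-SVP in the gas phase. Beside it stands a 5.1 kcal/mol barrier in electronic energy above the complex of the two partners at ωB97M-V/def2-TZVP//B3LYP-D3(BJ)/def2-SVP in the gas phase. How far have the bond changes come there? Judged by how far the bond changes have come at the transition state, 23% on average (under 40% early, over 60% late), the transition state is early; the per cent of the stretch says where it lies on the way, which is another measure.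

Now follow the path onward and look at the atoms C6, S7, O2 and C5: once 50% of the stretch of the path in which the bonds change lies behind, the electronic energy at B3LYP-D3(BJ)/def2-SVP in the gas phase has come to 1.2 kcal/mol above the complex of the two partners; C6-S7 measures 2.34 Å (bond order 0.46), O2-C5 measures 2.05 Å (0.44). Do C6-S7 and O2-C5 change together or one after the other? Along the path C6-S7 and O2-C5 change together. Along the path the bonds change in one stage.

Keep your eye on C6-S7 and O2-C5 once more: once 99% of the stretch of the path in which the bonds change lies behind, the electronic energy at B3LYP-D3(BJ)/def2-SVP in the gas phase has come to 32.2 kcal/mol below the complex of the two partners; C6-S7 measures 1.90 Å (bond order 0.96), O2-C5 measures 1.45 Å (0.93). From the point at 99% of that stretch the energy has 4.7 kcal/mol yet to fall to the minimum at the product end of the path. Overall, the calculation gives a -36.9 kcal/mol reaction energy in electronic energy between the minima at the two ends of the path at B3LYP-D3(BJ)/def2-SVP in the gas phase.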